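In `N#Cc1cccc([C:1]#[N+:7][O-:9])c1.COC(=O)[C:8]#[C:3]C(F)(F)F>>COC(=O)[c:8]1[o:9][n:7][c:1](-c2cccc(C#N)c2)[c:3]1C(F)(F)F`, the bonds to be made are C1-C3 and O9-C8, and the bonds to be cut back from triple to double are C1-N7 and C3-C8. As drawn, from left to right, this step is a 1,3-dipolar cycloaddition of a nitrile oxide to an alkyne.

Two separate molecules stand on the left and one on the right. The nitrile oxide `N#Cc1cccc([C:1]#[N+:7][O-:9])c1` is a benzene ring with two substituents in a meta relation: a cyano group and the chain of C1, N7 and O9. In that chain C1 is bonded to a ring carbon and triple-bonded to N7, N7 carries a formal positive charge, and O9, bonded to N7 alone, carries a formal negative charge. Its partner `COC(=O)[C:8]#[C:3]C(F)(F)F` is an alkyne whose triple bond joins C3 and C8.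

The product `COC(=O)[c:8]1[o:9][n:7][c:1](-c2cccc(C#N)c2)[c:3]1C(F)(F)F` is an isoxazole, a five-membered ring in which O9 is bonded to N7, N7 to C1, C1 to C3, C3 to C8, and C8 to O9. The formal charges on N7 and O9 are gone on this side: O9 is a ring atom with two single bonds, and N7 is a ring atom with a double bond to C1.

At the reacting atoms, C1 carries the cyanophenyl ring, C3 a trifluoromethyl group, and C8 a methyl ester group, whose carbonyl carbon is bonded directly to C8. The new bond from O9 therefore ends at the ester-bearing carbon, and the new bond from C1 ends at the carbon with the trifluoromethyl group.

Both levels are run on one set of geometries, from B3LYP-D3(BJ)/def2-SVP; the comparison is of electronic energies in the gas phase; reaction energies are differences between the separate, relaxed molecules of the two sides. This step's reaction energy is -84.4 kcal/mol at B3LYP-D3(BJ)/def2-SVP and -76.6 kcal/mol at B3LYP-D3(BJ)/def2-TZVP: a shift of +7.8 kcal/mol. Among the 231 steps counted for this class, the median shift is +6.5 kcal/mol and eight of ten fall between +5.4 kcal/mol and +7.7 kcal/mol; this step is among those counted and lies over that span. With a further step of this class in hand, add 6.5 kcal/mol to the value at B3LYP-D3(BJ)/def2-SVP, and the result estimates that step's reaction energy at B3LYP-D3(BJ)/def2-TZVP, give or take 1.2 kcal/mol (how far that span reaches from its median); such a margin covers the move from one level to the other and says nothing of the error left at the second. Applied to this step, the rule turns -84.4 kcal/mol into -77.9 kcal/mol (plus 6.5 kcal/mol), against -76.6 kcal/mol at B3LYP-D3(BJ)/def2-TZVP, 1.3 kcal/mol away, outside the margin. For steps of this kind the more reliable ωB97M-V/def2-TZVP puts the reaction energy about 10 kcal/mol lower than B3LYP-D3(BJ)/def2-TZVP does, which would make it about -87 kcal/mol for this step.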